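`C/[CH:9]=[CH:8]/[N-:4][N+:7]#[C:2]c1ccncc1`

Let us start with the bonds. The one bond we have to make is C2-C9, and no bond is drawn as breaking; on the board the step is `C/[CH:9]=[CH:8]/[N-:4][N+:7]#[C:2]c1ccncc1>>C[C@H:9]1[CH:8]=[N:4][N:7]=[C:2]1c1ccncc1`.

Let us walk along the left side, `C/[CH:9]=[CH:8]/[N-:4][N+:7]#[C:2]c1ccncc1`, atom by atom. C2 carries the pyridine ring and is triply bonded to N7, which bears the positive formal charge. N7 is joined to N4, which bears the negative formal charge, and N4 is joined to C8. C8 is double-bonded to C9, and C9 carries the methyl group. Written out as a chain, the left side runs from C2 through N7, N4 and C8 to C9, so joining the two ends of that chain closes a ring.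

On the right, `C[C@H:9]1[CH:8]=[N:4][N:7]=[C:2]1c1ccncc1`, we count a five-membered ring, and the formal charges are gone. C2 still carries the pyridine ring there, and C9 is drawn as a stereocentre with its methyl group. The new bond is not the only change on the board. N4-C8 rises to a double bond. C8-C9 drops to a single bond. C2-N7 drops to a double bond.

As drawn, from left to right, this step is a 1,5-electrocyclisation of an N-vinyl nitrile imine.

Now we need a common language before we follow the path. The level is B3LYP-D3(BJ)/def2-SVP in the gas phase, the energies are given in electronic energy and a barrier is counted from the minimum at the reactant end of the path, unless something else is named. Alongside that, by bond order is meant the Wiberg bond order in the IAO basis, by charge the IAO charge. The path runs in one stage.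

Our eye stays on C2 and C9 as we go: at 24% of the stretch of the path in which the bonds change, the electronic energy at B3LYP-D3(BJ)/def2-SVP in the gas phase is 17.8 kcal/mol above the minimum at the reactant end of the path, with C2-C9 at 2.49 Å (bond order 0.24).

Where does the transition state lie? 32% of the stretch of the path in which the bonds change lies before the transition state.

How high does that saddle point stand? The calculation gives a barrier of 18.2 kcal/mol at B3LYP-D3(BJ)/def2-SVP in the gas phase, in electronic energy, above the minimum at the reactant end of the path. Beside it stands a barrier of 13.6 kcal/mol at ωB97M-V/def2-TZVP//B3LYP-D3(BJ)/def2-SVP in the gas phase, in electronic energy, above the minimum at the reactant end of the path.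

How far has C2-C9 come at that saddle point? At the transition state the forming bond stands at 27% of its change in bond order; under 40% counts as early and over 60% as late, so it is early; the per cent of the stretch measures something else, the place on the way.

At what place on the path is C2-C9 half changed? C2-C9 is half changed at 48% of the stretch of the path in which the bonds change.

We look at C2 and C9 once more: at 49% of the stretch of the path in which the bonds change, the electronic energy at B3LYP-D3(BJ)/def2-SVP in the gas phase is 15.4 kcal/mol above the minimum at the reactant end of the path, with C2-C9 at 2.21 Å (bond order 0.54). The path goes on beyond the point at 49% of that stretch: the energy there is still 51.2 kcal/mol above the minimum at the product end of the path. Over the step as drawn we have a reaction energy of -35.8 kcal/mol at B3LYP-D3(BJ)/def2-SVP in the gas phase, in electronic energy, between the minima at the two ends of the path. This step's reaction energy is better taken from ωB97M-V/def2-TZVP, which on the same geometries gives -49.3 kcal/mol.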